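Which bonds have to be made and broken between the labelled atoms in `C[N+:1](=[CH2:6])[N-:7]C(=O)C(F)(F)F.C[CH:2]=[CH2:5]>>C[N:1]1[CH2:6][CH2:5][C@@H:2](C)[N:7]1C(=O)C(F)(F)F`, and what does each reacting atom bear?

The step drawn here, read from left to right, is a 1,3-dipolar cycloaddition of an azomethine imine to an alkene.

The bonds to be made are C6-C5 and N7-C2. Neither partner loses a bond outright: C6-N1 drops to a single bond, and C5-C2 drops to a single bond. The azomethine imine `[CH2:6]=[N+:1](C)[N-:7]C(=O)C(F)(F)F` has its formal positive charge on N1, which carries a methyl group and is double-bonded to the methylene carbon C6. Its formal negative charge stands on N7, which is singly bonded to N1 and carries a trifluoroacetyl group. The alkene `[CH2:5]=[CH:2]C` is propene: C2 carries a methyl group and one hydrogen, and C5 is the methylene end. The methylene carbon C6 thus joins the methylene end C5, and N7 joins the methyl-bearing C2. The product `C[C@@H:2]1[CH2:5][CH2:6][N:1](C)[N:7]1C(=O)C(F)(F)F` has a new five-membered ring and no formal charges, and C2 is now a stereocentre.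

Both barriers start from the separated molecules; B3LYP-D3(BJ)/def2-SVP, gas phase, is the level of geometries, harmonic frequencies and energies alike; in this class two molecules meet at the saddle point. Zero-point energy is what a molecule's vibrations keep at absolute zero; a barrier takes in its change from starting point to saddle point. This step's barrier is 3.0 kcal/mol in electronic energy and 4.6 kcal/mol with zero-point energy: a correction of +1.6 kcal/mol. With 339 of the class's steps counted the median correction is +1.6 kcal/mol; four in five range from +1.2 kcal/mol to +1.8 kcal/mol; the step told here lies inside that range. A margin of 0.4 kcal/mol around the electronic barrier plus 1.6 kcal/mol took in at least four in five of these steps: keep it for a further step. Here: 3.0 kcal/mol plus 1.6 kcal/mol makes 4.6 kcal/mol, against 4.6 kcal/mol computed: 0.0 kcal/mol apart, inside the margin.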